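The bonds that have to be made and broken are read from the labelled reaction `C=[C:2](N[CH:3]=[O:1])[C:9](C)=O>>C=[C:2]1N[CH:3]1[O:1][C:9](C)=O`. This step is classed by the bonds that change in it: a carbon-carbon bond forms, a carbon-oxygen bond forms, a carbon-carbon bond breaks and a carbon-oxygen double bond becomes a single bond; the other members are steps that start from one molecule, taken from two public data sets and computed anew, that share this pattern. Of a structure only the changing bonds, and which of them have an atom in common, decide on membership; 10 non-hydrogen atoms is the largest member's size.

C2-C3 and C9-O1 form, C9-C2 breaks, and C3-O1 drops to a single bond. The reactant is an open chain with no ring. C2 is an alkene carbon: it carries a terminal methylene group through a double bond, the nitrogen of a formamide unit through a single bond, and the acetyl group through C9. The nitrogen bears one hydrogen and links C2 to C3. C3 is the formyl carbon, with one hydrogen and a double bond to O1. C9 is the carbonyl carbon of the acetyl group, with a methyl group and a carbonyl oxygen of its own. C2 and C3 are both bonded to the nitrogen, while C9 and O1 stand at the two ends of the chain's carbonyl-bearing arms. At the saddle point the reacting atoms C2, C3, O1 and C9 form a ring of four atoms. The product holds a new three-membered ring of C2, the nitrogen and C3. In it, C2 bears the exocyclic methylene group, and C3 bears a hydrogen and O1, now the alkoxy oxygen of an acetate ester.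

Geometries from B3LYP-D3(BJ)/def2-SVP; on them electronic energies in the gas phase, barriers from the minimum at the reactant end of the path. This step's barrier is 90.3 kcal/mol at M06-2X/def2-TZVP and 91.1 kcal/mol at ωB97M-V/def2-TZVP: it moves by +0.8 kcal/mol. Over 119 steps of the class, computed alike, that change has a median of +0.6 kcal/mol; its middle eight tenths run from -1.3 kcal/mol to +2.0 kcal/mol: this step lies inside that span. The class moves by +0.6 kcal/mol in the median, by less than its allowance; on a single step the median may help or not; for a next step of this class computed alike, add the class's median to its barrier at M06-2X/def2-TZVP and allow 1.9 kcal/mol either way for the barrier at ωB97M-V/def2-TZVP: in the class itself that held for eight of ten or more of the steps. Left as it stands, this step's 90.3 kcal/mol at M06-2X/def2-TZVP lies 0.8 kcal/mol from its barrier at ωB97M-V/def2-TZVP; adding the median gives 90.9 kcal/mol and leaves 0.2 kcal/mol: within the allowance. The 119 steps counted include this step.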